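`n1n(c(nn1)[C@H](c1ccnc2c1cc(OC)cc2)[N:7](C)C)C(C)(C)C.[Br:3][CH2:6]C=C`

Which of the numbers I keep seeing for this step is the barrier?

Look at two bonds, N7-C6 and C6-Br3, in the reaction `n1n(c(nn1)[C@H](c1ccnc2c1cc(OC)cc2)[N:7](C)C)C(C)(C)C.[Br:3][CH2:6]C=C>>C=C[CH2:6][N+:7](C)(C)[C@@H](c1ccnc2ccc(cc12)OC)c1nnnn1C(C)(C)C.[Br-:3]`. N7-C6 forms and C6-Br3 breaks. In the substrate N7 is bonded to two methyl groups and to the carbon that bears the tetrazole ring; in the product N7 has four carbon neighbours and a positive formal charge, and Br3 stands alone as the bromide anion. The change drawn is an SN2 attack on an alkyl halide by a tertiary amine.

Three questions are open. How high does the saddle point lie? What becomes of that height when the kind of energy changes? From where is it counted?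

For what comes, the scale is gas-phase electronic energy, from the separate molecules, save where noted. Behind geometries and energies stands a neural network potential, OrbMol v2. For this saddle point the computation finds a barrier of 22.0 kcal/mol in electronic energy above the separate molecules. The path started from one starting conformer.

Now change the kind of energy, going from the bare electronic energy to free energy. The treatment of low modes used here gives each vibration an entropy between that of a harmonic oscillator and that of a free rotor, the closer to the rotor the softer the vibration, while zero-point energy and enthalpy stay harmonic. With it the same saddle point has a barrier of 37.8 kcal/mol in free energy (298 K, 1 atm, Grimme's treatment of low modes) above the separated molecules. Put side by side, in free energy, the barrier from the separate molecules stands 15.8 kcal/mol higher than in electronic energy.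

Now the last question, the place where the count begins. In electronic energy the saddle point has a barrier of 29.5 kcal/mol in electronic energy above the two partners' complex, and counting from the complex of both partners instead of the isolated molecules adds 7.5 kcal/mol to the electronic barrier. In free energy the same saddle point has a barrier of 31.4 kcal/mol in free energy above the complex of the two partners. The potential aims to copy ωB97M-V/def2-TZVPD.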